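`C[CH:2](O)[NH:4][NH:3][CH3:5]`

I begin where the forecaster began. The forecaster pictured H2 on C2 going over to the methyl carbon C5 while that methyl group comes off N3. I check this against the drawing myself. The reactant is `C[CH:2](O)[NH:4][NH:3][CH3:5]`. The products are `[H]/[N:3]=[NH+:4]\[C-:2](C)O` and `[CH4:5]`. C5-H2 forms. C2-H2 breaks. C5-N3 breaks. N3-N4 rises to a double bond. That is the whole list of drawn bond changes, and I commit to it.

Now the reasoning toward the barrier. The forecaster reasoned that C5 would have to accept H2 on nearly the same side from which the nitrogen departs. It thought this arrangement at a saturated carbon very unfavourable. The forecaster argued that no pi system and no good leaving group would help, and that two strong sigma bonds would have to be given up. From this it expected a very high barrier.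

Next the geometry. The forecaster pictured the methyl group at the transition state as largely detached and flattened, lying between N3 and H2. It therefore expected the carbon-nitrogen distance to be heavily stretched. The forecaster thought the hydrogen transfer would be less advanced, because C5 could accept H2 only once the methyl group had come loose. It expected the bond from C2 to H2 to be clearly elongated but not broken.

Then the look of the transition state. The forecaster judged the methane to be stable but the other product to be a high-energy, charge-separated species. With the carbon-nitrogen bond largely given up as well, it expected a late transition state.

That is the forecast. I turn to the calculation.

The RGD1 data set gives the saddle point and the energies: electronic energies at B3LYP-D3/TZVP in the gas phase, each side as the set optimised it, each molecule on its own. Ours, on the set's geometries, are the bond orders (Wiberg, IAO basis) and the IAO charges, at B3LYP-D3(BJ)/def2-SVP. The set assigned the saddle point to this reaction with a trained classifier, and it reports no path followed from it at a DFT level.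

I take the geometry before any energy. The reacting atoms C2, N4, N3, C5 and H2 form a ring of five atoms at the saddle point. The bond I ask about at the outset of this part is the one to the departing methyl group. The optimised saddle point has C5-N3 at 2.49 Å at the transition state. On that distance, the forecast of 2.20 Å for C5-N3 came out 0.29 Å too short.

Now the hydrogen. On the side of C2 the structure shows C2-H2 at 1.26 Å. The forecast of 1.35 Å for C2-H2 came out 0.09 Å too long, which counts as a hit. What about the new bond to C5? The same picture has C5-H2 at 1.55 Å. I set the two distances of H2 side by side: C2-H2 at the transition state, 1.26 Å, is shorter than C5-H2, 1.55 Å.

Lengths are one measure. Bond orders are the other. I find a C5-N3 bond order of 0.42 at the transition state, then a C2-H2 bond order of 0.58 and a C5-H2 bond order of 0.37. How far has each bond come? For the two bonds that break, C5-N3 stands at 59% of its change in bond order, and C2-H2 stands at 37% of its change in bond order. For the one that forms, C5-H2 stands at 37% of its change in bond order. Between the two breaking bonds, at the transition state, C5-N3 is further along than C2-H2. Over all three, the three forming and breaking bonds have made 45% of their change in bond order on average at the transition state. The bond orders also yield a synchronicity of 0.84 at the transition state. As to where the saddle point stands between the two sides, the blind forecast that the transition state would be late does not hold: the saddle point is central.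

Energies remain. I take the two sides of the reaction: the data set has a reaction energy that comes to 24.3 kcal/mol. For the back reaction there is a 46.4 kcal/mol reverse barrier above the separate products. For the forward direction the calculation gives a barrier above the reactant that comes to 70.6 kcal/mol. Concerning that height, the blind forecast of 90.0 kcal/mol for the barrier came out 19.4 kcal/mol too high.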